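`CC(=O)OC[N+:3]([BH-:1](C)C)=[CH2:9]>>CC(=O)OC[N:3]([B:1](C)C)[CH3:9]`

`C[BH-:1](C)[N+:3](c1cc(F)cc(F)c1)=[CH2:9]>>C[B:1](C)[N:3](c1cc(F)cc(F)c1)[CH3:9]`

As drawn, from left to right, either reaction is a hydride shift from boron to carbon in the Lewis adduct of a borane and an imine.

The single change between the two structures is the group on N3: the acetoxymethyl member carries an acetoxymethyl group there, and the 3,5-difluorophenyl member carries a 3,5-difluorophenyl group. In the acetoxymethyl group, a methylene carbon is bonded to N3 and to the oxygen of the acetate. In the 3,5-difluorophenyl group, a ring carbon is bonded to N3, and the two fluorine atoms stand meta to that carbon. The rest of the drawing is shared. Each reactant has a double bond between N3 and the methylene carbon C9, and a single bond from N3 to B1. N3 bears a formal positive charge. B1 bears a formal negative charge and holds two methyl groups and the hydrogen H1. In both reactions, one bond forms, H1-C9, and one breaks, B1-H1. C9-N3 drops to a single bond. The changed group is therefore next to both B1 and C9, the atoms that lose and gain a bond to H1. Each product is neutral: N3 carries the changed group, a methyl group built from C9, and B1, which keeps its two methyl groups and has three bonds.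

Both kinds of energy rest on the geometries computed at B3LYP-D3(BJ)/def2-SVP, and the harmonic frequencies are computed there too; a gap is called only where it is larger than 1.0 kcal/mol; a barrier means, for both members, the height above the reactant at its lowest located minimum; every barrier below is computed at B3LYP-D3(BJ)/def2-SVP in the gas phase; zero-point-corrected means that the zero-point energy of the harmonic vibrations is added to the electronic energy.

In electronic energy, the acetoxymethyl member has a barrier of 25.4 kcal/mol and the 3,5-difluorophenyl member one of 24.0 kcal/mol, a gap of 1.4 kcal/mol with the 3,5-difluorophenyl member as the lower.

The acetoxymethyl member comes to a barrier of 24.4 kcal/mol in the zero-point-corrected energy, the 3,5-difluorophenyl member to one of 22.3 kcal/mol; the gap is 2.1 kcal/mol, and the lower barrier is the 3,5-difluorophenyl member's.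

The acetoxymethyl member's barrier moves by -1.0 kcal/mol from electronic energy to the zero-point-corrected energy, the 3,5-difluorophenyl member's by -1.7 kcal/mol; the gap between the two, counted as the 3,5-difluorophenyl member's barrier less the acetoxymethyl member's, changes from -1.4 kcal/mol to -2.1 kcal/mol, by 0.7 kcal/mol.

Across 130 counted pairs of 95 reactions in this class, the median size of a barrier's move is 1.4 kcal/mol, that of a gap's move 0.2 kcal/mol; 0.4 kcal/mol or less is the move of eight gaps in ten; 83 of the pairs have a gap that is called in electronic energy: in the zero-point-corrected energy the order is kept in 80 of these, turned round in none and too close to call in 3; this pair is among those counted.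

Should a further pair of this class come up, the estimate of the gap in the zero-point-corrected energy is the gap in electronic energy, to within 0.4 kcal/mol in eight cases of ten; a single barrier is another matter: its median move, 1.4 kcal/mol, is at least twice the gap's, 0.2 kcal/mol; these numbers are on the change of the kind of energy alone, not on how true the harmonic treatment is.

Worked on this pair: a move of 0.7 kcal/mol, beyond the allowance of 0.4 kcal/mol; and the order stands: the lower barrier is the 3,5-difluorophenyl member's in electronic energy and in the zero-point-corrected energy.

How often such an estimate holds was counted on some computed cases of the class; for further cases it may hold less often.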